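What changes, atom by atom, when this open chain closes into a ring? Look at what sits at the two ends of the chain in the drawing: `C[Si](C)(C)C[C:9]#[N+:5][N-:7][CH:6]=[CH2:8]>>C[Si](C)(C)C[C:9]1=[N:5][N:7]=[CH:6][CH2:8]1`. As drawn, from left to right, this step is a 1,5-electrocyclisation of an N-vinyl nitrile imine. C9, at one end, carries a single substituent, a methylene group that bears a trimethylsilyl group. C8, at the other end, is the unsubstituted methylene end of the vinyl group, with two hydrogens, and its neighbour C6 bears one hydrogen. The reactant, `[CH2:8]=[CH:6][N-:7][N+:5]#[C:9]C[Si](C)(C)C`, is an open chain that runs C9, N5, N7, C6, C8. In it, C9 is triply bonded to N5, which has a formal positive charge. N7 stands between N5 and C6 and has a formal negative charge, and C6 is doubly bonded to C8. The product, `C[Si](C)(C)C[C:9]1=[N:5][N:7]=[CH:6][CH2:8]1`, is a neutral five-membered ring with no formal charges. C9-C8 forms as the new bond that closes it, and no link between two atoms is gone. C9-N5, triple in the reactant, is double in the product. C6-C8 drops to a single bond, and N7-C6 rises to a double bond. By reaction energy is meant the difference between the reactant and the product, each at its lowest located minimum; electronic energies in the gas phase are used throughout; the geometries come from B3LYP-D3(BJ)/def2-SVP and stay the same at both levels. The reaction energy of this step is -42.3 kcal/mol at M06-2X/def2-TZVP, -47.7 kcal/mol at ωB97M-V/def2-TZVP: a shift of -5.4 kcal/mol. In this class, with 133 steps counted, the same change of level shifts the reaction energy by -5.8 kcal/mol in the median, by -6.5 kcal/mol to -5.1 kcal/mol in eight of ten; this step, one of those counted, lies inside that span. On a further step of the class, its reaction energy at M06-2X/def2-TZVP less 5.8 kcal/mol stands for the one at ωB97M-V/def2-TZVP, usually to within 0.7 kcal/mol, that span's farthest reach from its median; such a margin covers the move from one level to the other and says nothing of the error left at the second. For this step the rule yields -42.3 kcal/mol less 5.8 kcal/mol, that is -48.1 kcal/mol, against -47.7 kcal/mol at ωB97M-V/def2-TZVP; 0.4 kcal/mol apart, inside the margin.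

How often such an estimate holds was counted on some computed cases of the class; for further cases it may hold less often.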